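Start with what you can read off the drawing: `COC(=O)[c:5]1c(=O)o[cH:2][cH:4][cH:7]1.c1coc([CH:9]=[CH2:1])n1>>COC(=O)[C@:5]12C(=O)O[C@H:2]([CH:4]=[CH:7]1)[CH2:1][C@@H:9]2c1ncco1`. C5 carries the methyl ester group and is bonded to the lactone carbonyl carbon. C2 is bonded to the ring oxygen. C9 carries the oxazole ring, and C1 is a methylene end. As drawn, from left to right, this step is a Diels-Alder reaction of a 2-pyrone with an alkene. Two bonds form, C5-C9 and C2-C1. C9-C1, C5-C7 and C4-C2 each drop to a single bond, and C7-C4 rises to a double bond.

What would you expect from these structures? The forecaster reasoned that six electrons would move through one cyclic array, so it expected a single stage with one transition state. The forecaster judged the ester-bearing ring to be electron-poor, and it judged the vinyl group to be fed with electrons by the oxazole; this second premise is probably mistaken, since an oxazole attached through its C=N carbon usually withdraws electrons. On those premises, the forecaster thought that C1 would be the nucleophilic end and C2 the electrophilic one, so it expected C2-C1 to form ahead of C5-C9. It reasoned that C5-C9 should lag further because C5 would become a quaternary carbon. The forecaster judged that the supposed electronic match would keep the barrier down, and that the new quaternary carbon and some lost conjugation would push it up a little. It expected both bonds to be partly formed at a transition state midway along the path.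

Now follow the path. Barriers are counted from the complex of the two partners; unless something else is named they are given in electronic energy, in the gas phase, at B3LYP-D3(BJ)/def2-SVP. The bond orders are of Wiberg's kind, in the IAO basis. How many stages does the path pass through? The blind forecast that the path would run in one stage holds: the path has a single stage.

Keep your eye on C2-C1 and C5-C9: 23% into the stretch of the path in which the bonds change, the electronic energy at B3LYP-D3(BJ)/def2-SVP in the gas phase stands at 15.1 kcal/mol above the complex of the two partners; C5-C9 is 2.66 Å long (bond order 0.10), C2-C1 is 2.23 Å long (0.22).

Where does the transition state lie? The transition state comes at 39% of the stretch of the path in which the bonds change. The blind forecast that the transition state would be central does not hold: judged by how far the bond changes have come at the transition state, 37% on average (under 40% early, over 60% late), the transition state is early; the per cent of the stretch says where it lies on the way, which is another measure.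

Do the two bonds change together or one after the other? The blind forecast that C2-C1 would change before C5-C9 along the path holds: along the path C5-C9 lags behind C2-C1. In numbers, C2-C1 reaches half of its change at 38% of the stretch of the path in which the bonds change, while C5-C9 reaches half of its change at 64% of that stretch.

How high is the barrier? The calculation arrives at a barrier in electronic energy above the complex of the two partners at ωB97M-V/def2-TZVP//B3LYP-D3(BJ)/def2-SVP in the gas phase that comes to 22.7 kcal/mol. The path itself has a barrier in electronic energy above the complex of the two partners at B3LYP-D3(BJ)/def2-SVP in the gas phase that comes to 19.2 kcal/mol. The blind forecast of 20.0 kcal/mol for the barrier in electronic energy above the complex of the two partners at B3LYP-D3(BJ)/def2-SVP in the gas phase was 0.8 kcal/mol too high, which counts as a hit.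

Now read C5-C9 and C2-C1 once more: 99% into the stretch of the path in which the bonds change, the electronic energy at B3LYP-D3(BJ)/def2-SVP in the gas phase stands at 6.1 kcal/mol below the complex of the two partners; C5-C9 is 1.74 Å long (bond order 0.83), C2-C1 is 1.54 Å long (0.97). The point at 99% of that stretch is not the path's end: its energy stands 7.8 kcal/mol above the minimum at the product end of the path. The calculation gives a reaction energy in electronic energy between the minima at the two ends of the path at B3LYP-D3(BJ)/def2-SVP in the gas phase that comes to -13.9 kcal/mol. On the same geometries the more reliable ωB97M-V/def2-TZVP gives this step a reaction energy of -22.5 kcal/mol.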